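Trust the drawing, and nothing else yet. Start at the reactant end of the path and read the step as written, with every bond still as drawn on the left: `C[N:9]=[N+:5]=[N-:4].CCCC[C:3]#[CH:8]>>CCCC[c:3]1[n:4][n:5][n:9](C)[cH:8]1`. The step drawn here, read from left to right, is a 1,3-dipolar cycloaddition of an azide to an alkyne.

Now the atoms, one partner at a time. In `C[N:9]=[N+:5]=[N-:4]`, a methyl group sits on N9, N9 is joined to N5, and N5 is joined to N4: a chain of three nitrogen atoms with a formal positive charge on N5 and a formal negative charge on N4. In `CCCC[C:3]#[CH:8]`, a butyl chain sits on C3, C3 is triply bonded to C8, and C8 carries the one hydrogen on that triple bond. The right-hand side, `CCCC[c:3]1[n:4][n:5][n:9](C)[cH:8]1`, has a ring of five atoms: C3, N4, N5, N9 and C8. Two new bonds close that ring: N9-C8 forms, and N4-C3 forms. The methyl group stays on N9, the butyl chain stays on C3, and the hydrogen stays on C8.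

The drawing is silent on energies and bond orders, and those need conventions of their own. Unless something else is named, barriers are counted from the complex of the two partners and given in electronic energy, in the gas phase, at B3LYP-D3(BJ)/def2-SVP. Bond orders are Wiberg bond orders in the IAO basis.

Take the pairs N9 and C8, N4 and C3. How far apart do they stand, and at what energy? In the calculation, at 4% of the stretch of the path in which the bonds change, the electronic energy at B3LYP-D3(BJ)/def2-SVP in the gas phase is 14.1 kcal/mol above the complex of the two partners, with N9-C8 at 2.44 Å (bond order 0.08), N4-C3 at 2.51 Å (0.08).

Where is the transition state? On the computed path, the transition state lies at 30% of the stretch of the path in which the bonds change. How high does it stand? The climb comes out as a 19.7 kcal/mol barrier in electronic energy above the complex of the two partners at B3LYP-D3(BJ)/def2-SVP in the gas phase. Beside it stands a 23.9 kcal/mol barrier in electronic energy above the complex of the two partners at ωB97M-V/def2-TZVP//B3LYP-D3(BJ)/def2-SVP in the gas phase. Is this transition state early or late? Early or late is judged here by the bond orders: on average the two forming bonds have come 22% of their way at the transition state (early under 40%, late over 60%), which makes it early; the place on the way, in per cent of the stretch, is a second measure.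

And what has become of N9-C8 and N4-C3 at a point beyond it? Next in the calculation, at 50% of the stretch of the path in which the bonds change, the electronic energy at B3LYP-D3(BJ)/def2-SVP in the gas phase is 12.8 kcal/mol above the complex of the two partners, with N9-C8 at 1.97 Å (bond order 0.56), N4-C3 at 1.95 Å (0.59). At 50% of that stretch the path is not yet at its end: the energy there lies 82.6 kcal/mol above the minimum at the product end of the path. The calculation gives a reaction energy that comes to -69.8 kcal/mol in electronic energy between the minima at the two ends of the path at B3LYP-D3(BJ)/def2-SVP in the gas phase.

Do N9-C8 and N4-C3 change one after the other, or as a pair? Along the path N9-C8 and N4-C3 change together. Which of the two has come further at the transition state? At the transition state, N9-C8 and N4-C3 are about equally far along. Where along the stretch is each of them half changed? N9-C8 is half changed at 55% of the stretch of the path in which the bonds change, and N4-C3 is half changed at 55% of that stretch.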